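`CO[C:4]([CH:9]=[CH2:7])=[CH2:2].O=C1C=CC(=O)[CH:8]=[C:1]1Br`

Look at the bonds, class. C7-C8 forms and C2-C1 forms: those are the two new carbon-carbon bonds. C7 and C2 are the two methylene ends of the diene `[CH2:7]=[CH:9][C:4](=[CH2:2])OC`. In `O=C1C=CC(=O)[C:1](Br)=[CH:8]1`, C1 carries the bromine and C8 is its ring neighbour, joined to it by a double bond. No bond breaks outright. C7-C9, C4-C2 and C8-C1 each drop to a single bond, and C9-C4 rises to a double bond. At the transition state the reacting atoms C7, C9, C4, C2, C1 and C8 form a ring of six atoms, and the shape is exo.

Now, how high is the barrier of this step? Before you answer, ask three things. From which point do you count: the two molecules far apart, or the complex they form? At which level of theory do you read the energy? And what happens when a continuum surrounds the system?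

Let us fix a convention. The level is ωB97M-V/def2-TZVP//B3LYP-D3(BJ)/def2-SVP in the gas phase and the energies are given in electronic energy, unless something else is named; a barrier is counted from the separated molecules. For this saddle point the calculation gives a 16.9 kcal/mol barrier in electronic energy above the separated molecules at ωB97M-V/def2-TZVP//B3LYP-D3(BJ)/def2-SVP in the gas phase.

Now move the zero. The same saddle point then carries a 22.9 kcal/mol barrier in electronic energy above the complex of the two partners at ωB97M-V/def2-TZVP//B3LYP-D3(BJ)/def2-SVP in the gas phase. How far apart do the two starting points lie at the level of the geometries? Counted from the complex of the two partners the barrier in electronic energy at B3LYP-D3(BJ)/def2-SVP in the gas phase is 9.0 kcal/mol higher than counted from the separated molecules. Keep basis-set superposition in mind: with a double-zeta basis, partners that sit close use each other's basis functions, so the complex and the saddle point both come out a few kcal/mol too low relative to the separated molecules.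

Next, keep the structures as they are and change only the method behind the energy. What does each level give? With the saddle point and the minima on both sides kept as optimised at B3LYP-D3(BJ)/def2-SVP, the barrier in electronic energy above the separated molecules in the gas phase comes to 9.8 kcal/mol at B3LYP-D3(BJ)/def2-SVP, 22.8 kcal/mol at B3LYP/6-31G(d), 16.7 kcal/mol at M06-2X/def2-TZVP, 10.9 kcal/mol at PBE0-D3(BJ)/def2-TZVP and 16.9 kcal/mol at ωB97M-V/def2-TZVP. Set two of those values against the level of the geometries. Going from B3LYP-D3(BJ)/def2-SVP to B3LYP/6-31G(d)//B3LYP-D3(BJ)/def2-SVP, in electronic energy in the gas phase, raises the barrier, counted from the separated molecules, by 13.0 kcal/mol. Likewise, going from B3LYP-D3(BJ)/def2-SVP to M06-2X/def2-TZVP//B3LYP-D3(BJ)/def2-SVP, in electronic energy in the gas phase, raises the barrier, counted from the separated molecules, by 6.9 kcal/mol.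

Last, surround the system with a continuum. You have two solvents here, each with two models, so what happens to the barrier? Going from the gas phase to a conductor-like polarizable continuum model of toluene at B3LYP-D3(BJ)/def2-SVP, in electronic energy, moves the barrier, counted from the separated molecules, by 0.5 kcal/mol, which counts as about the same, and going from the gas phase to the SMD (solvation model based on density) continuum model of toluene at B3LYP-D3(BJ)/def2-SVP, in electronic energy, moves the barrier, counted from the separated molecules, by 0.4 kcal/mol, which counts as about the same. Now the second solvent: going from the gas phase to a conductor-like polarizable continuum model of acetonitrile at B3LYP-D3(BJ)/def2-SVP, in electronic energy, moves the barrier, counted from the separated molecules, by 0.9 kcal/mol, which counts as about the same, and going from the gas phase to the SMD (solvation model based on density) continuum model of acetonitrile at B3LYP-D3(BJ)/def2-SVP, in electronic energy, moves the barrier, counted from the separated molecules, by 0.7 kcal/mol, which counts as about the same.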